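`C[S@@+:9]([CH2-:2])[CH2:3][CH3:5]`

What barrier does this step have, and where does it stand among steps of its kind?

Start at the sulfur. S9 carries a formal positive charge and bears three carbon groups: a methyl group, the methylene C2 with a formal negative charge, and an ethyl group attached through C3. The reaction as drawn is `C[S@@+:9]([CH2-:2])[CH2:3][CH3:5]>>C[S:9][CH3:2].[CH2:3]=[CH2:5]`.

The step drawn here, read from left to right, is an alpha',beta elimination of a free sulfonium ylide over five centres, the ylide carbon taking the beta hydrogen, giving an alkene and a sulfide.

C5 is the methyl end of the ethyl group, and H5 is one of its three hydrogens. The H5-C5 bond breaks, the H5-C2 bond forms, the C3-S9 bond breaks, and C5-C3 rises to a double bond. The products are ethene, `[CH2:3]=[CH2:5]`, with two hydrogens on each of C3 and C5, and dimethyl sulfide, `C[S:9][CH3:2]`, where C2 is now a methyl group on neutral S9.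

Barriers from the reactant at its lowest located minimum, in electronic energy, in the gas phase, on geometries optimised at B3LYP-D3(BJ)/def2-SVP. From M06-2X/def2-TZVP to ωB97M-V/def2-TZVP this step's barrier goes from 18.3 kcal/mol to 19.3 kcal/mol: by +1.0 kcal/mol. Over 62 steps of the class, computed alike, that change has a median of +1.0 kcal/mol; its middle eight tenths run from +0.7 kcal/mol to +1.2 kcal/mol: this step lies inside that span. The class's median added to the barrier at M06-2X/def2-TZVP estimates the barrier at ωB97M-V/def2-TZVP for a next step computed alike, 0.3 kcal/mol being the allowance: among the steps counted the allowance covered eight of ten or more. With nothing added this step's barriers at M06-2X/def2-TZVP and at ωB97M-V/def2-TZVP lie 1.0 kcal/mol apart; the sum comes to 19.3 kcal/mol with the median, 0.0 kcal/mol away: within the allowance. This step is itself among the 62 steps counted.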